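`ClC=[C:1]=[O:9].CC(C)[CH:7]=[C:4]=O`

The bonds to make and to change all run between C7, C1, C4 and O9 in `ClC=[C:1]=[O:9].CC(C)[CH:7]=[C:4]=O>>CC(C)[C@@H:7]1/[C:1](=C/Cl)[O:9][C:4]1=O`. The step drawn here, read from left to right, is a [2+2] cycloaddition of two ketenes to a 4-alkylidene beta-lactone (the diketene type).

Bond list for this step: C7-C1 forms and C4-O9 forms, and each of these joins one molecule to the other. Nothing on the list breaks outright. C7-C4 drops to a single bond, and C1-O9 drops to a single bond.

Now the molecules. `[O:9]=[C:1]=CCl` is chloroketene. Its central ketene carbon is C1, double-bonded to O9 on one side and on the other to a carbon that carries the chlorine and one hydrogen. `CC(C)[CH:7]=[C:4]=O` is isopropylketene. Its central ketene carbon is C4, double-bonded to C7 on one side and on the other to an oxygen with no label. C7 carries one hydrogen and the isopropyl group.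

Note for later: the chloroketene reacts through its carbon-oxygen double bond, the isopropylketene through its carbon-carbon double bond. The chlorine-bearing carbon and the isopropyl group are outside the list of changing bonds.

New in the product is a four-membered ring of C7, C1, O9 and C4, with O9 as the ring oxygen. C7 now carries hydrogen, the isopropyl group and two ring bonds, and it is a stereocentre as drawn. C1 carries the exocyclic double bond to the chlorine-bearing carbon, and C4 is a ring carbonyl carbon.

Counted from the separated molecules: electronic energies, gas phase, geometries from B3LYP-D3(BJ)/def2-SVP throughout. 11.9 kcal/mol at M06-2X/def2-TZVP, 11.1 kcal/mol at ωB97M-V/def2-TZVP: this step's barrier moves by -0.8 kcal/mol between the two. In its class, 266 steps computed alike, the same change comes to -0.9 kcal/mol in the median and to between -1.8 kcal/mol and -0.3 kcal/mol in eight of ten: this step lies inside that span. Add the class's median to a barrier at M06-2X/def2-TZVP: in eight of ten or more of these steps the sum lay within 0.9 kcal/mol of the barrier at ωB97M-V/def2-TZVP; on a next step of the class allow for as much. For this step the sum is 11.0 kcal/mol and the barrier at ωB97M-V/def2-TZVP 11.1 kcal/mol: 0.1 kcal/mol apart, within the allowance.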